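`c1ccc(-[c:11]2[n:6][n:3][cH:7][n:9][n:1]2)nc1.C[C:4]#[CH:2]`

Start with the azine, and read off what stands on each carbon. C11 carries a pyridine ring, and C7 carries a hydrogen. Both carbons have nitrogen neighbours: C11 is bonded to N1 and N6, C7 to N3 and N9. How big is that ring? Count it and you get six atoms, four nitrogens and two carbons. Now turn to the alkyne, a chain of three carbons. C4 carries the methyl group, and C2 carries a hydrogen.

Here is the step as drawn: `c1ccc(-[c:11]2[n:6][n:3][cH:7][n:9][n:1]2)nc1.C[C:4]#[CH:2]>>C[C:4]1=[CH:2][C@@:11]2(c3ccccn3)[N:6]=[N:3][C@@H:7]1[N:9]=[N:1]2`.

The step drawn here, read from left to right, is a Diels-Alder reaction of an azine with an alkyne.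

What changes between the two sides? Two bonds form, C11-C2 and C7-C4, so the carbon with the pyridine ring takes the alkyne end with the hydrogen, and C7 takes the end with the methyl group. In the product as drawn, three bridges span C11 and C7: N6 with N3, N1 with N9, and C2 with C4. N6-N3 and N1-N9 gain double-bond character. C2-C4 stands as a double bond in the product.

You need two conventions for the numbers that come next. The level is B3LYP-D3(BJ)/def2-SVP in the gas phase, the energies are given in electronic energy and a barrier is counted from the complex of the two partners, unless something else is named. The charges are IAO charges and the bond orders are of Wiberg's kind, in the IAO basis.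

Now keep your eye on two pairs of atoms, C11 with C2 and C7 with C4. 3% of the way along the stretch of the path in which the bonds change, the electronic energy at B3LYP-D3(BJ)/def2-SVP in the gas phase lies 9.4 kcal/mol above the complex of the two partners; C11-C2 measures 2.53 Å (bond order 0.07), C7-C4 measures 2.64 Å (0.06).

Where does the transition state lie? The transition state is reached at 43% of the stretch of the path in which the bonds change.

How high is it? The climb to that point comes to a barrier of 19.2 kcal/mol at B3LYP-D3(BJ)/def2-SVP in the gas phase, in electronic energy, above the complex of the two partners. Beside it stands a barrier of 20.6 kcal/mol at ωB97M-V/def2-TZVP//B3LYP-D3(BJ)/def2-SVP in the gas phase, in electronic energy, above the complex of the two partners.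

Which of C11-C2 and C7-C4 has come further at that saddle point? At the transition state, C11-C2 and C7-C4 are about equally far along.

How far along are the two, going by their bond orders? Early or late is judged here by the bond orders: on average the two forming bonds have come 31% of their way at the transition state (early under 40%, late over 60%), which makes it early; the place on the way, in per cent of the stretch, is a second measure.

Do C11-C2 and C7-C4 change together, or one after the other? Along the path C11-C2 and C7-C4 change together.

Where does each of them pass the middle of its change? C11-C2 reaches half of its change at 55% of the stretch of the path in which the bonds change, and C7-C4 reaches half of its change at 57% of that stretch. The path has a single stage.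

Now go past the saddle point and read C11-C2 and C7-C4 once more. 96% of the way along the stretch of the path in which the bonds change, the electronic energy at B3LYP-D3(BJ)/def2-SVP in the gas phase lies 24.6 kcal/mol below the complex of the two partners; C11-C2 measures 1.59 Å (bond order 0.95), C7-C4 measures 1.58 Å (0.94). At 96% of that stretch the path is not yet at its end: the energy there lies 8.8 kcal/mol above the minimum at the product end of the path. The calculation gives a reaction energy of -33.4 kcal/mol at B3LYP-D3(BJ)/def2-SVP in the gas phase, in electronic energy, between the minima at the two ends of the path.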